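What does the step `C[C@H](C[Si](C)(C)C)[c:3]1[n:7][s:5][c:6](=O)[o:2]1>>C[C@H](C[Si](C)(C)C)[C:3]#[N+:7][S-:5].O=[C:6]=[O:2]` do to its bonds, and what barrier does the calculation give for it? As drawn, from left to right, this step is a loss of carbon dioxide from a 1,3,4-oxathiazol-2-one to a nitrile sulfide.

Two bonds have to break, C3-O2 and S5-C6, and no bond forms between atoms that are apart in the reactant. C3-N7 and C6-O2 stay in place and change their order. The reactant is built on a five-membered ring of two carbons, one oxygen, one nitrogen and one sulfur. Going round it, C3 is joined to N7, N7 to S5, S5 to C6, C6 to O2, and O2 back to C3. Outside the ring, C6 carries a carbonyl oxygen and C3 carries the side chain. That chain starts at a stereocentre bearing a hydrogen, a methyl group and a methylene group, and the methylene group ends in a trimethylsilyl group. The side chain has no bond that changes, and its stereocentre is drawn with the same arrangement on both sides of the reaction.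

Breaking C3-O2 and S5-C6 opens the ring at two places and divides it into two molecules. In the molecule that keeps the side chain, C3-N7 is a triple bond, N7 carries a formal plus charge, and S5, now terminal, carries a formal minus charge. In the other molecule, C6-O2 rises to a double bond, and C6 bears two double bonds to oxygen.

Electronic energies in the gas phase, barriers from the reactant at its lowest located minimum; both levels on geometries from B3LYP-D3(BJ)/def2-SVP. From B3LYP-D3(BJ)/def2-SVP to ωB97M-V/def2-TZVP this step's barrier goes from 32.2 kcal/mol to 38.5 kcal/mol: by +6.3 kcal/mol. Among the 97 steps of its class computed alike the median move is +7.5 kcal/mol; between +6.5 kcal/mol and +8.0 kcal/mol lie eight of ten: this step lies under the lower end of that span. For a next step of this class computed alike: add the class's median to the barrier at B3LYP-D3(BJ)/def2-SVP and allow for 1.0 kcal/mol: so near the sum came to the barrier at ωB97M-V/def2-TZVP in eight of ten or more of these steps. This step's own sum, 39.7 kcal/mol, misses its barrier at ωB97M-V/def2-TZVP by 1.2 kcal/mol: more than the allowance.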